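The question is which bonds the step `CO/[CH:9]=[CH:1]/[CH:7]=[CH:3]/COC/[CH:6]=[CH:2]/OC>>CO[C@H:9]1[CH:1]=[CH:7][C@H:3]2COC[C@H:6]2[C@@H:2]1OC` makes and which it loses, between which atoms, and what stands at its reacting carbons.

As drawn, from left to right, this step is an intramolecular Diels-Alder reaction.

Two bonds form, C9-C2 and C3-C6, each between carbons that share no bond in the reactant. Three carbon-carbon double bonds are lost: C9-C1 drops to a single bond, C7-C3 drops to a single bond, and C2-C6 drops to a single bond, while C1-C7 rises to a double bond. The reactant is one open chain with no ring in it. Its diene runs over C9, C1, C7 and C3, and its dienophile is the pair C6 and C2. A tether of methylene, oxygen and methylene links C3 to C6. C9 and C2 each carry a methoxy group and one hydrogen, and the new C9-C2 bond joins these two substituted carbons. C3 and C6 each carry one end of the tether and one hydrogen. The product has two rings that share C3 and C6: a six-membered ring of C9, C1, C7, C3, C6 and C2, and a five-membered ring of C3, C6, the two methylene carbons and the oxygen.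

By reaction energy is meant the difference between the reactant and the product, each at its lowest located minimum; the energies are electronic, in the gas phase; the two levels differ in how the energy is computed, not in the structures: the geometries are those of B3LYP-D3(BJ)/def2-SVP.

From B3LYP-D3(BJ)/def2-SVP to ωB97M-V/def2-TZVP this step's reaction energy goes from -27.3 kcal/mol to -33.5 kcal/mol: a shift of -6.2 kcal/mol.

Over 360 counted steps of this class, shifts run from -4.9 kcal/mol to -2.0 kcal/mol in eight cases of ten, with a median of -3.7 kcal/mol; this step, one of those counted, lies under that span.

Given a further step of the class, take 3.7 kcal/mol off the value at B3LYP-D3(BJ)/def2-SVP, and the result estimates that step's reaction energy at ωB97M-V/def2-TZVP; 1.7 kcal/mol is the margin, that span's farthest reach from its median; what the margin covers is the shift's spread among the counted steps, not the error of either level.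

On this step: -27.3 kcal/mol less 3.7 kcal/mol gives -31.0 kcal/mol, where ωB97M-V/def2-TZVP gives -33.5 kcal/mol, a gap of 2.5 kcal/mol, outside the margin.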